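Student: What has to change in this step, `C[S@:3](=O)[O:4][CH2:9][C:5](Cl)=[CH2:6]>>C[S@@:3](=O)([CH2:6][C:5](Cl)=[CH2:9])=[O:4]`?

Tutor: Look at the bonds: C6-S3 forms and C9-O4 breaks. As drawn, from left to right, this step is a [2,3] rearrangement of an allyl sulfinate to an allyl sulfone. In the reactant, S3 carries a methyl group, one doubly bonded oxygen and the singly bonded O4. O4 is joined to the methylene carbon C9, and C9 to C5, which bears a chlorine atom and a double bond to the methylene end C6. In the same step O4-S3 rises to a double bond, and S3 in the product bears two doubly bonded oxygens beside the methyl group and C6. C6-C5 drops to a single bond and C5-C9 rises to a double bond, with C9 as the new methylene end. At the saddle point the reacting atoms form a ring of five atoms.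

The geometries are those optimised in the gas phase, and a solvent model enters by single-point energies on them; the level is B3LYP-D3(BJ)/def2-SVP throughout, and the kind of energy is electronic; every barrier is taken from the reactant at its lowest located minimum. This step's barrier stands at 37.6 kcal/mol in the gas phase and at 34.2 kcal/mol in a conductor-like polarizable continuum model of acetonitrile; that makes a shift of -3.4 kcal/mol. Looking at all 96 counted steps of this class, the median shift of the barrier is -3.2 kcal/mol; eight of ten lie between -4.4 kcal/mol and -2.5 kcal/mol; this step is one of the counted; it lies within that span. When a further step of the class is taken up, the estimate of the barrier in the conductor-like model of acetonitrile is the value in the gas phase less 3.2 kcal/mol, plus or minus 1.2 kcal/mol (so far does the span reach from its median); no error of a continuum model is in that margin, only the spread of the shift. This step's barrier by the rule is 37.6 kcal/mol less 3.2 kcal/mol, which is 34.4 kcal/mol; the barrier computed in the conductor-like model of acetonitrile is 34.2 kcal/mol, and that leaves 0.2 kcal/mol, inside the margin; the barrier in the gas phase, left as it is, lies 3.4 kcal/mol from the value computed in the conductor-like model of acetonitrile.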